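Which groups sit on or next to the reacting atoms in `C1CC1[CH2:8][OH:6].C[C:2](C(F)(F)F)=[O:3]>>C1CC1[CH:8]=[O:6].C[C@H:2](C(F)(F)F)[OH:3]`? In the primary alcohol `[OH:6][CH2:8]C1CC1`, C8 is bonded to a cyclopropyl group, to an unnamed hydrogen, to H8 and to the hydroxyl oxygen O6, which carries H6. In the ketone `C[C:2](=[O:3])C(F)(F)F`, the carbonyl carbon C2 is bonded to a methyl group and to a trifluoromethyl group, and it is doubly bonded to O3. The three fluorines stand on the carbon next to C2. Neither reactant carries a formal charge, and no further molecule is drawn on either side.

As drawn, from left to right, this step is an uncatalysed transfer of two hydrogens from an alcohol to a carbonyl group.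

Which hydrogen ends up where? H8-C8 breaks and H8-C2 forms, so the hydrogen taken from the alcohol's carbon ends on the carbonyl carbon. O6-H6 breaks and H6-O3 forms, so the hydroxyl hydrogen ends on the carbonyl oxygen.

What becomes of the two carbon-oxygen bonds? C8-O6 rises to a double bond. C2-O3 drops to a single bond.

Which parts of the molecules stay as they are? The cyclopropyl ring stays closed as drawn, and the methyl and trifluoromethyl groups keep all their bonds.

What is new in the products? `[O:6]=[CH:8]C1CC1` is an aldehyde, with O6 now the carbonyl oxygen on C8. `C[C@@H:2]([OH:3])C(F)(F)F` is a secondary alcohol, and C2 now bears four different groups: the former H8, the new hydroxyl group, the methyl group and the trifluoromethyl group. The structure as drawn gives that carbon a defined configuration.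

Gas phase, electronic energies, barriers from the separated molecules; the geometries come from B3LYP-D3(BJ)/def2-SVP.

This step's barrier is 24.3 kcal/mol at M06-2X/def2-TZVP and 25.5 kcal/mol at ωB97M-V/def2-TZVP: it moves by +1.2 kcal/mol.

For that change the class's median is +1.3 kcal/mol over 92 steps computed alike; eight of ten lie between +0.9 kcal/mol and +1.6 kcal/mol; this step lies inside that span.

What to allow for on a next step of this class computed alike: 0.4 kcal/mol around the barrier at M06-2X/def2-TZVP with the class's median added, as in eight of ten or more of these steps.

For this step the sum is 25.6 kcal/mol and the barrier at ωB97M-V/def2-TZVP 25.5 kcal/mol: 0.1 kcal/mol apart, within the allowance; with nothing added the two barriers lie 1.2 kcal/mol apart; this step is one of the 92 steps counted.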